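Which bonds have to be made and broken in `C[C:2]1=[CH:11][CH2:4][CH:1]=[C:9](c2ccoc2)[CH2:3]1>>C[c:2]1[cH:11][cH:4][cH:1][c:9](-c2ccoc2)[cH:3]1.[H][H]`, and what barrier does the step have?

The step drawn here, read from left to right, is a loss of dihydrogen from a cyclohexa-1,4-diene to an arene. Three bonds are at stake: H4-H3 forms, H4-C4 breaks and C3-H3 breaks. Let us read the atoms off the drawing. The reactant holds a six-membered carbon ring that runs C2, C11, C4, C1, C9, C3 and back to C2. Its double bonds are C11-C2 and C9-C1. C4 and C3 are its two methylene carbons, and they stand opposite each other in the ring, with H4 on C4 and H3 on C3. The neighbours of C4 are C11 and C1, each carrying one hydrogen. The neighbours of C3 are C2 and C9: C2 carries a methyl group and C9 a furan ring. One product is dihydrogen, made of H4 and H3. The other holds a benzene ring, whose six ring bonds are C4-C11, C4-C1, C2-C3, C3-C9, C11-C2 and C9-C1.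

One level serves throughout, B3LYP-D3(BJ)/def2-SVP, and the energies are electronic; the structures are the gas-phase ones throughout, and a solvent model is laid on them in single-point calculations; every barrier is taken from the reactant at its lowest located minimum. This step has a barrier of 47.5 kcal/mol in the gas phase and one of 47.2 kcal/mol in a conductor-like polarizable continuum model of toluene; the shift with the change of medium is -0.3 kcal/mol. Among the steps counted for the class, 117 in all, the barrier shifts by a median of -0.2 kcal/mol, in eight of ten steps by -0.3 kcal/mol to -0.1 kcal/mol; this step, itself counted, lies at the lower edge of that span. If a further step of this class is in question, the barrier in the conductor-like model of toluene is estimated as the one in the gas phase less 0.2 kcal/mol; that estimate has a margin of 0.1 kcal/mol (so far does the span reach from its median); the margin is on the shift alone, not on how true the continuum model is. Worked through for this step, 47.5 kcal/mol less 0.2 kcal/mol equals 47.3 kcal/mol; in the conductor-like model of toluene the calculation finds 47.2 kcal/mol; the gap, 0.1 kcal/mol, lies inside the margin; the barrier in the gas phase, left as it is, lies 0.3 kcal/mol from the value computed in the conductor-like model of toluene.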